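`C[C:4](O)([N:3]=[C:9]=N)[C:8](N)=O`

What changes in the opening step? In step 1 C8-C9 forms and C8-C4 breaks. The starting molecule is `CC(O)(N=C=N)C(N)=O`, and with its labels it reads `N=[C:9]=[N:3][C:4](O)([C:8](N)=O)[CH3:1]`. C4 is a carbon with four single bonds: to the methyl carbon C1, to a hydroxyl group, to N3 and to C8. C8 is the carbon of the amide group. N3 belongs to a carbodiimide unit. Its middle carbon, C9, is drawn with a double bond to N3 and a double bond to the outer nitrogen, which bears a hydrogen.

What does that leave behind? The product of the first step is `[H]/N=C(/N=C(\C)O)C(N)=O`, with labels `[H]/N=[C:9](/[N:3]=[C:4](/O)[CH3:1])[C:8](N)=O`. The amide group stands on C9 in this molecule. C9 keeps its double bond to the outer nitrogen. Its bond to N3 is drawn single: C9-N3 drops to a single bond. C4 has three neighbours, the methyl carbon, the hydroxyl oxygen and N3: C4-N3 rises to a double bond. Neither drawn molecule holds a ring.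

Which atoms take part at the saddle point? C8, C4, N3 and C9 are the reacting atoms, and at the saddle point of the first step they form a ring of four atoms.

What are the distances from C8 to its two carbon partners there? The optimised geometry has lengths of 2.26 Å for C8-C4 and 2.08 Å for C8-C9 at the saddle point of step 1.

What bond orders go with these distances? A convention comes in here: charges are IAO charges and bond orders are Wiberg bond orders in the IAO basis, at B3LYP-D3(BJ)/def2-SVP on the data set's geometries. The calculation finds a C8-C4 bond order of 0.24 at the saddle point of step 1 and a C8-C9 bond order of 0.36.

And the two bonds to N3? They come out with a C9-N3 bond order of 1.49 and a C4-N3 bond order of 1.14.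

What is a label worth when it is carried into the next step? One atom, one label, from the first structure to the last: that is our bookkeeping. Among like atoms of a molecule the calculations do not say which one carries a label on.

What changes in the second step? In step 2 C8-H1 forms and C1-H1 and C8-C9 break. The reactant is the molecule just described, `[H]/N=[C:9](/[N:3]=[C:4](/O)[CH3:1])[C:8](N)=O`. H1 is a hydrogen of the methyl group at C1. C1 is bonded to C4, C4 to N3, N3 to C9, and C9 to the amide carbon C8. Counted round, H1, C1, C4, N3, C9 and C8 are six atoms, and at the saddle point of the second step they form a ring of six atoms.

What molecules does that give? There are two. One is `C=C(O)N=C=N`, with labels `N=[C:9]=[N:3][C:4](O)=[CH2:1]`; its companion is `NC=O`, with labels `N[CH:8]=O`. In the companion, formamide, C8 carries the former H1 beside its amino group and its oxygen. In the nitrogen chain, C1 is a methylene end: C1-C4 rises to a double bond. The hydroxyl group stands on C4, and C4-N3 drops to a single bond. C9 has two double bonds to nitrogen, a carbodiimide unit: C9-N3 rises to a double bond.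

What are the distances in the three bonds that form or break? The geometry shows lengths of 1.47 Å for C8-H1 and 1.36 Å for C1-H1 and 2.32 Å for C8-C9 at the saddle point of step 2.

What bond orders belong to them? Computed are a C8-H1 bond order of 0.40, a C1-H1 bond order of 0.48 and a C8-C9 bond order of 0.23.

And the three bonds on the remaining side of the ring? There stand a C1-C4 bond order of 1.28, a C4-N3 bond order of 1.36 and a C9-N3 bond order of 1.48.

What has changed over the whole chain of steps? From the first structure to the last, by the labels: C8-H1 is there at the end and was not at the start; C8-C4 and C1-H1 were there at the start and are not at the end; C8-C9 forms and breaks again on the way.

What do these pictures leave open? Are there other steps that lead out of the product of the first step? Is there a single step that joins the starting molecule to the two last molecules? The two calculations say nothing on either.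

What must be known before an energy is read? This group of statements is about conventions, sources, the joining of the two entries, and the profile itself.

The energies are electronic energies, without zero-point or thermal corrections; the level is B3LYP-D3/TZVP, the medium the gas phase; a barrier counts from the side before its step, each molecule optimised on its own. From the RGD1 data set come the energies, at B3LYP-D3/TZVP; from us the bond orders and charges, at B3LYP-D3(BJ)/def2-SVP on its geometries; the set tied each saddle point to its reaction by a trained classifier and reports no path followed from any of them at a DFT level. The data set lists step 1 in the opposite direction: there the side told here as the reactant is listed as the product, and the barrier told here is counted from the data set's own energies of the saddle point and of that side.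

No number here says that a molecule would take this road. Each step stands in the data set as an entry of its own, and we have laid them end to end: one entry's product is the next entry's reactant, and its energies in the two entries agree within 0.05 kcal/mol. Step by step, in kcal/mol from the starting molecule, a minus sign for below: barrier 65.4, saddle point 65.4, product -4.9; barrier 62.5, saddle point 57.6, products 26.3.

What can be said of that profile? The next group is about the two barriers side by side and about the chain as a whole: its rise, its top and its last side.

How do the two barriers compare? Step 1's barrier, 65.4 kcal/mol, is the largest, but step 2's, 62.5 kcal/mol, lies within 3.0 kcal/mol of it: no step of this chain is called the slowest.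

Where does the second saddle point stand? Step 2's barrier, 62.5 kcal/mol, is counted from the product of step 1, which lies 4.9 kcal/mol below the starting molecule: so the saddle point of step 2 lies 57.6 kcal/mol above the starting molecule.

What is the rise of the chain? The largest rise of this chain, 65.4 kcal/mol, runs from the starting molecule to the saddle point of step 1.

Where is its top? The highest point of this chain is the saddle point of step 1, 65.4 kcal/mol above the starting molecule.

Where do the two last molecules stand? This chain ends 26.3 kcal/mol above the starting molecule.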